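Look at the groups on the reacting atoms, as you can read them off the step as drawn: `CC(=O)c1cccc([C:2]#[N+:9][S-:3])c1.C[CH:7]=[CH2:8]>>CC(=O)c1cccc([C:2]2=[N:9][S:3][CH2:8][C@H:7]2C)c1`. The step drawn here, read from left to right, is a 1,3-dipolar cycloaddition of a nitrile sulfide to an alkene.

What does the nitrile sulfide carry? Its carbon, C2, bears a benzene ring, and that ring has an acetyl group meta to C2. C2 is triply bonded to N9, which has the formal positive charge, and S3 at the end of the chain has the formal negative charge. And the other molecule? It is propene: C7 bears a methyl group, C8 is the methylene end, and C7-C8 is the double bond between them. The two ends of this alkene differ, and you need to ask which end goes where. The product side tells you. C2-C7 forms, joining the carbon with the methyl group to the carbon with the benzene ring, and S3-C8 forms, joining the methylene end to sulfur.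

What is gone on the product side? No atom leaves, and no bonded pair comes apart. C7-C8 drops to a single bond, and C2-N9, triple on the left, is drawn double on the right. Where are the formal charges? The product is drawn with none on N9 or S3. It is one molecule with a five-membered ring of C2, N9, S3, C8 and C7. C7 is a stereocentre there, drawn with one defined configuration.

A reaction energy here is the product side's energy less the reactant side's, taken between the separate, relaxed molecules of the two sides; the level is B3LYP-D3(BJ)/def2-SVP in the gas phase, for geometries and harmonic frequencies too; in this class two molecules become one. For this step the calculation gives a reaction energy of -45.3 kcal/mol in electronic energy and of -41.1 kcal/mol with zero-point energy: its correction is +4.2 kcal/mol. The correction is a change in zero-point energy, the energy that every vibration keeps even at absolute zero: one molecule made from two has more vibrations than the two had together. For the 22,029 computed steps of whatever class in which two molecules become one, the largest with 28 non-hydrogen atoms, the middle one of the corrections is +4.5 kcal/mol; four in five stay between +3.4 kcal/mol and +5.6 kcal/mol; without a class to go by, the estimate is the electronic reaction energy plus 4.5 kcal/mol, give or take 1.1 kcal/mol. That count is mostly of cycloadditions, though, and a whole class of any kind can lie outside its margin. In this one class 792 steps are counted: median correction +3.8 kcal/mol, four fifths of them between +3.3 kcal/mol and +4.6 kcal/mol; this step's own correction lies inside that range. The reaction energy with zero-point energy of a further step of this class is estimated by its electronic reaction energy plus 3.8 kcal/mol, the margin being 0.8 kcal/mol, as far as that range reaches from the median; what the margin covers is the correction's spread, not the error of a reaction energy. The coarser rule, worked on this step, gives -40.8 kcal/mol where the calculation has -41.1 kcal/mol: 0.3 kcal/mol apart, inside the coarser rule's margin of 1.1 kcal/mol. The class's rule on this step: -45.3 kcal/mol plus 3.8 kcal/mol gives -41.5 kcal/mol, 0.4 kcal/mol from the computed -41.1 kcal/mol, inside the class's margin of 0.8 kcal/mol; here the coarser rule comes nearer. On the same geometries the more reliable ωB97M-V/def2-TZVP gives this step an electronic reaction energy of -53.3 kcal/mol.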